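In `COc1ccccc1[N:9]=[N+:1]=[N-:7].C[C:4]#[C:3]Br>>COc1ccccc1-[n:9]1[n:1][n:7][c:4](C)[c:3]1Br` two bonds have to be made, N9-C3 and N7-C4, while N1-N7, a double bond as drawn, and C3-C4, a triple bond as drawn, end up as ring bonds. As drawn, from left to right, this step is a 1,3-dipolar cycloaddition of an azide to an alkyne. The azide is built on a benzene ring with two neighbouring substituents: a methoxy group on one ring carbon and, on the carbon beside it, a chain of three nitrogens. N9 is the nitrogen attached to the benzene ring, N1 is the middle nitrogen and carries the formal plus charge, and N7 is the end nitrogen and carries the formal minus charge. The other molecule is a short alkyne with two different ends. C3 and C4 are joined by the triple bond; C3 bears a bromine atom and C4 bears a methyl group. Neither alkyne carbon has a hydrogen. The pairing as drawn puts N9, the nitrogen with the aryl group, on C3, the carbon with the bromine, and N7, the bare end of the azide, on C4, the carbon with the methyl group. The carbon-bromine bond and the bond from N9 to the benzene ring are present on both sides of the reaction, and the methoxy group stays where it was. The product has one new ring of five atoms, three nitrogens and two carbons, closed by the two new bonds. In that ring C3 bears the bromine and is bonded to N9, which keeps the aryl group; C4 bears the methyl group and is bonded to N7. Geometries from B3LYP-D3(BJ)/def2-SVP; on them electronic energies in the gas phase, barriers from the separated molecules. Between M06-2X/def2-TZVP and ωB97M-V/def2-TZVP this step's barrier moves by -3.4 kcal/mol: from 23.0 kcal/mol to 19.6 kcal/mol. That move has a median of -2.7 kcal/mol in its class (131 steps computed alike) and runs from -3.2 kcal/mol to -2.3 kcal/mol in eight of ten: this step lies under the lower end of that span. A next step of this class computed alike: its barrier at M06-2X/def2-TZVP plus the class's median, give or take 0.5 kcal/mol, is what to expect at ωB97M-V/def2-TZVP: it held in eight of ten or more of these steps. On this step itself 23.0 kcal/mol with the median added gives 20.3 kcal/mol, 0.7 kcal/mol from the 19.6 kcal/mol at ωB97M-V/def2-TZVP: outside that allowance; without the median added the miss is 3.4 kcal/mol; this step is one of the 131 steps counted.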